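`CC(C)/[CH:2]=[S+:6]/[O-:7].c1cc([C:4]#[CH:5])co1>>CC(C)[C@@H:2]1[S:6][O:7][CH:5]=[C:4]1c1ccoc1`

`Clc1ccc(/[CH:2]=[S+:6]/[O-:7])cc1.c1cc([C:4]#[CH:5])co1>>Clc1ccc([C@@H:2]2[S:6][O:7][CH:5]=[C:4]2c2ccoc2)cc1`

The two reactions drawn here belong to one class: read from left to right, each is a 1,3-dipolar cycloaddition of a sulfine (a thiocarbonyl oxide) to an alkyne.

One change separates the two drawings: the group on C2 is an isopropyl group in the isopropyl member and a 4-chlorophenyl group in the 4-chlorophenyl member. C2 is a reacting atom, so the changed group sits directly on an atom that gains a bond. In the isopropyl member, the group is attached through its central carbon. In the 4-chlorophenyl member, it is attached through a benzene ring carrying chlorine at the position opposite C2.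

The sulfine in each member is a three-atom chain. C2 carries the group and one hydrogen and is double-bonded to S6. S6 has the formal positive charge, and O7, bonded to S6, has the formal negative charge. The alkyne partner is identical in both members: a furan ring bearing a terminal alkyne, with C4 attached to the ring and C5 at the end, carrying one hydrogen.

Two bonds form in each member: C2-C4 and O7-C5. C2-S6 drops to a single bond, and the triple bond C4-C5 becomes a double bond. Each product is a neutral ring of five atoms: C2, S6, O7, C5 and C4. The furan ring stays on C4, and the changed group stays on C2, now a stereocentre.

All barriers here are electronic energies from one level, B3LYP-D3(BJ)/def2-SVP; no lower barrier is named where the two lie within 1.0 kcal/mol; the energies in both media rest on the geometries optimised in the gas phase; the two barriers have the same kind of zero: the separated molecules.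

In the gas phase, the isopropyl member has a barrier of 11.4 kcal/mol and the 4-chlorophenyl member one of 8.2 kcal/mol; the 4-chlorophenyl member's is the lower by 3.2 kcal/mol.

In a conductor-like polarizable continuum model of acetonitrile the barrier is 14.9 kcal/mol for the isopropyl member and 11.8 kcal/mol for the 4-chlorophenyl member; the 4-chlorophenyl member's is the lower by 3.1 kcal/mol.

The change from the gas phase to the conductor-like model of acetonitrile moves the isopropyl member's barrier by +3.5 kcal/mol and the 4-chlorophenyl member's by +3.6 kcal/mol; taken as the 4-chlorophenyl member's barrier less the isopropyl member's, the gap is -3.2 kcal/mol in the gas phase and -3.1 kcal/mol in the conductor-like model of acetonitrile, a move of 0.1 kcal/mol.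

Over 562 counted pairs, made of 457 reactions of this class, the sizes of the moves have these medians: 3.0 kcal/mol for a barrier, 0.4 kcal/mol for a gap; for eight of ten gaps the move is 1.0 kcal/mol or less; of the 276 pairs whose gap is called in the gas phase, the order in the conductor-like model of acetonitrile is the same in 221, the reverse in 1 and too close to call in 54; the count takes in this pair too.

For a further pair of this class, take the gap in the gas phase as the estimate of the gap in the conductor-like model of acetonitrile, usually to within 1.0 kcal/mol; a single barrier is another matter: its median move, 3.0 kcal/mol, is at least twice the gap's, 0.4 kcal/mol; what is counted is what the change of medium does to a pair's gap, not the error of the continuum model.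

The gap of this pair moves by 0.1 kcal/mol, which lies within the 1.0 kcal/mol that covers eight cases of ten; and the order stands: the lower barrier is the 4-chlorophenyl member's in the gas phase and in the conductor-like model of acetonitrile.

How often such an estimate holds was counted on some computed cases of the class; for further cases it may hold less often.

Oxidised sulfur needs a larger basis than def2-SVP. With the geometries unchanged, a better level, ωB97M-V/def2-TZVP, gives gas-phase barriers of 22.5 kcal/mol for the isopropyl member and 20.1 kcal/mol for the 4-chlorophenyl member.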